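Note for later, groups before anything else: in `Cl[C:9]#[N+:8][N-:1]c1ccccc1.CS[C:7]#[C:3]C>>CS[c:7]1[c:9](Cl)[n:8][n:1](-c2ccccc2)[c:3]1C` chlorine stands on C9, a phenyl group on N1, a methylthio group on C7 and a methyl group on C3. As drawn, from left to right, this step is a 1,3-dipolar cycloaddition of a nitrile imine to an alkyne. The first partner, `Cl[C:9]#[N+:8][N-:1]c1ccccc1`, is a chain of three atoms, C9, N8 and N1, with C9 triply bonded to N8, a formal plus charge on N8 and a formal minus charge on N1. The second partner, `C[C:3]#[C:7]SC`, has its triple bond between C7 and C3, and its two ends carry different groups. The product side holds one molecule, `CS[c:7]1[c:9](Cl)[n:8][n:1](-c2ccccc2)[c:3]1C`, a five-membered ring of C9, N8, N1, C3 and C7 that carries no formal charge. Two bonds are new. C9-C7 forms between the carbon end of the chain and the alkyne carbon C7, which puts the chlorine and the methylthio group on neighbouring ring carbons. N1-C3 forms between the nitrogen end of the chain and the alkyne carbon C3, which puts the phenyl and the methyl group on neighbouring ring atoms. C9-N8 and C7-C3 are triple bonds on the reactant side and ring bonds on the product side, and neither pair of atoms comes apart. A reaction energy here is the product side's energy less the reactant side's, taken between the separate, relaxed molecules of the two sides; the geometries, the harmonic frequencies and the energies all come from one level, B3LYP-D3(BJ)/def2-SVP in the gas phase; throughout this class two molecules become one. The correction of this step is +5.2 kcal/mol: its reaction energy is -111.7 kcal/mol in electronic energy and -106.5 kcal/mol with zero-point energy. The correction is a change in zero-point energy, the energy that every vibration keeps even at absolute zero: one molecule made from two has more vibrations than the two had together. Taking every class together, over 22,029 computed steps in which two molecules become one, none larger than 28 non-hydrogen atoms, +4.5 kcal/mol is the median correction, and from +3.4 kcal/mol to +5.6 kcal/mol lie four in five; so a step of no known class is estimated by its electronic reaction energy plus 4.5 kcal/mol, with 1.1 kcal/mol as the margin. That margin comes from the classes counted, most of them cycloadditions, and holds less often outside them. Counting this class alone, 384 steps give a median correction of +5.8 kcal/mol, four in five between +5.3 kcal/mol and +7.0 kcal/mol; the step told here stands under that range. The class's rule gives a further step's reaction energy with zero-point energy as its electronic reaction energy plus 5.8 kcal/mol, give or take 1.2 kcal/mol (how far that range reaches from its median); such a margin covers the correction alone and says nothing of how accurate either reaction energy is. For this step the count of molecules alone leads to -107.2 kcal/mol, the calculation to -106.5 kcal/mol: a gap of 0.7 kcal/mol, inside the count's margin of 1.1 kcal/mol. With the class's median instead, -111.7 kcal/mol plus 5.8 kcal/mol makes -105.9 kcal/mol, 0.6 kcal/mol away from the computed -106.5 kcal/mol, inside the class's margin of 1.2 kcal/mol; of the two the class's rule lands nearer; since the class's margin is the longer side of the class's range, a step beyond the end nearer the median can still lie inside that margin.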